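Good morning, everyone; start with the frontier orbitals of two molecules. Partner A is `[N-:7]=[N+:8]=[N:2]c1c(F)c(F)c(F)c(F)c1F`, which bears N2, N7 and N8, and partner B is `CO/[CH:9]=[CH:4]/C#N`, which bears C4 and C9. For partner A you have the HOMO of partner A at -7.0 eV at B3LYP-D3(BJ)/def2-SVP and the LUMO of partner A at -1.8 eV at B3LYP-D3(BJ)/def2-SVP. Partner B brings the HOMO of partner B at -7.0 eV at B3LYP-D3(BJ)/def2-SVP and the LUMO of partner B at -1.0 eV at B3LYP-D3(BJ)/def2-SVP. Pair them across, and what do you get? The gap from the HOMO of partner A to the LUMO of partner B at B3LYP-D3(BJ)/def2-SVP, 6.0 eV, is larger than the gap from the HOMO of partner B to the LUMO of partner A at B3LYP-D3(BJ)/def2-SVP, 5.2 eV.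

Keep those gaps in mind while you draw the step: `Fc1c(F)c(F)c([N:2]=[N+:8]=[N-:7])c(F)c1F.CO/[CH:9]=[CH:4]/C#N>>CO[C@H:9]1[N:2](c2c(F)c(F)c(F)c(F)c2F)[N:8]=[N:7][C@@H:4]1C#N`. As drawn, from left to right, this step is a 1,3-dipolar cycloaddition of an azide to an alkene.

What has to change? N8 stands in the middle of the azide chain, bonded to N2 and N7. C9 and C4 are the two alkene carbons, joined by a double bond. Two bonds form, N2-C9 and N7-C4, and the product contains a five-membered ring. C9-C4 drops to a single bond, and N2-N8 drops to a single bond. Now look at the neighbours: N2 carries the pentafluorophenyl ring, C9 the methoxy group and C4 the cyano group. That leaves you with some open questions. How far have the new bonds come at the transition state? Which way does charge move? What does it cost to bend each partner into shape?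

Take the geometry to begin with. The optimised structure has N2-C9 at 2.10 Å and N7-C4 at 2.11 Å at the transition state. At the other end of the path you find N2-C9 measuring 1.47 Å at the product end of the path and N7-C4 measuring 1.50 Å.

What do those distances mean in terms of bonding? Here, by bond order is meant the Wiberg bond order in the IAO basis, by charge the IAO charge, at B3LYP-D3(BJ)/def2-SVP. The transition state carries an N2-C9 bond order of 0.32 at the transition state and an N7-C4 bond order of 0.39. And the bonds inside each partner? You read a C9-C4 bond order of 1.33, an N2-N8 bond order of 1.32 and an N7-N8 bond order of 2.10. The two forming bonds have made 38% of their change in bond order on average. The calculation also gives a synchronicity of 0.92 at the transition state. Where on the path are you, then? This is an early transition state, and the path has a single stage.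

Back to the orbitals: which partner gives electrons? Partner B has given up 0.10 e of charge at the transition state, and partner A has taken up 0.10 e of charge at the transition state.

Now for the cost of bending, and for that you need a convention. Here the level is ωB97M-V/def2-TZVP//B3LYP-D3(BJ)/def2-SVP in the gas phase, energies are told in electronic energy and a barrier is measured from the complex of the two partners, save where something else is named. Partner A demands 24.5 kcal/mol of electronic energy to distort partner A into its transition-state shape at B3LYP-D3(BJ)/def2-SVP in the gas phase. Partner B asks for 9.6 kcal/mol of electronic energy to distort partner B into its transition-state shape at B3LYP-D3(BJ)/def2-SVP in the gas phase. Once the two are bent, the pair has an electronic interaction energy of -20.7 kcal/mol between the two distorted partners at the transition state at B3LYP-D3(BJ)/def2-SVP in the gas phase.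

So how high is the step? The calculation puts it at a barrier of 27.6 kcal/mol above the complex of the two partners, in electronic energy at ωB97M-V/def2-TZVP//B3LYP-D3(BJ)/def2-SVP in the gas phase. And where does it end? The step closes with a -14.4 kcal/mol reaction energy between the minima at the two ends of the path, in electronic energy at ωB97M-V/def2-TZVP//B3LYP-D3(BJ)/def2-SVP in the gas phase.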